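Exam question: how high is the barrier for each of the two orientations in which `C#[N+][NH-]` can add across the double bond of `C=C(COC)C(=O)OC`?

Begin with the structures as drawn. In `[CH:9]#[N+:7][NH-:1]` a chain of three atoms runs from C9 through N7 to N1. C9 carries one hydrogen and is triply bonded to N7, which bears the formal positive charge. N1 carries one hydrogen and the formal negative charge. In `COC[C:5](C(=O)OC)=[CH2:2]` the atoms C5 and C2 share the double bond. C5 bears the ester group and the methoxymethyl group, while C2 is a methylene end with no substituent.

Each end of the chain must bond to one carbon of the double bond, and two pairings exist. In the path called substituted carbon at carbon, C9-C5 and N1-C2 are the new bonds, and the product is `COC[C@:5]1(C(=O)OC)[CH:9]=[N:7][NH:1][CH2:2]1`. In the path called substituted carbon at nitrogen, C9-C2 and N1-C5 are the new bonds, and the product is `COC[C@@:5]1(C(=O)OC)[CH2:2][CH:9]=[N:7][NH:1]1`. Either way a ring of five atoms closes and C5-C2 drops to a single bond. C9-N7 is a double bond in both products. The two paths start from the same molecules, make two new bonds each, and differ only in which end of the chain meets which carbon.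

From the structures the forecaster reasoned that C9 would be the nucleophilic end of the chain and that C2 would be the electrophilic carbon of the alkene. It argued that the ester group on C5 would make C2 the place where a nucleophile prefers to bond. It reasoned that pairing C9 with C2 should leave N1 to close onto C5. The forecaster thought that the bond to C5 would be the one to form later and longer. It judged that the slimmer N1 should approach the two substituents on C5 at smaller cost than C9. The forecaster expected that the substituted carbon at nitrogen path would have the lower barrier, and it expected a clear gap between the two.

Barriers are counted from the separated molecules; unless something else is named they are given in electronic energy, in the gas phase, at ωB97M-V/def2-TZVP//B3LYP-D3(BJ)/def2-SVP. As for the two barriers, the blind forecast that the substituted carbon at nitrogen path would have the lower barrier holds: the barrier in electronic energy above the separated molecules at ωB97M-V/def2-TZVP//B3LYP-D3(BJ)/def2-SVP in the gas phase on the substituted carbon at carbon path, 5.3 kcal/mol, is higher than that on the substituted carbon at nitrogen path, 3.8 kcal/mol. The blind forecast of 4.0 kcal/mol for the gap by which the substituted carbon at nitrogen path would lie below the other, both barriers taken in electronic energy above the separated molecules at ωB97M-V/def2-TZVP//B3LYP-D3(BJ)/def2-SVP in the gas phase, came out 2.5 kcal/mol too large.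

The next question is what the two transition states look like. Both have the ester carbonyl group s-trans to the reacting C5-C2 double bond, and in both the reacting atoms form a ring of five atoms. Bond orders are Wiberg bond orders in the IAO basis and charges are IAO charges, at B3LYP-D3(BJ)/def2-SVP. The transition state is early in both paths. The path that joins C9 to C5 shows C9-C5 at 2.41 Å and N1-C2 at 2.27 Å at the transition state of the substituted carbon at carbon path. The path that joins C9 to C2 shows C9-C2 at 2.28 Å and N1-C5 at 2.55 Å at the transition state of the substituted carbon at nitrogen path. All four distances belong to bonds that the separated molecules lack and the products have.

With the geometries in hand, the two saddle points can be set side by side on energy. The barrier in electronic energy above the separated molecules at ωB97M-V/def2-TZVP//B3LYP-D3(BJ)/def2-SVP in the gas phase of the substituted carbon at nitrogen path lies 1.5 kcal/mol below that of the substituted carbon at carbon path. On this comparison, the substituted carbon at nitrogen path is favoured over the substituted carbon at carbon path, of the paths computed.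

What do the charges at the two saddle points look like? Start with the two outer atoms of the chain, C9 and N1. The two paths are about the same in the charge on C9 and the charge on N1, all at the transition state. Then come the two carbons of the alkene. The path that joins C9 to C5 puts -0.09 e on C5 at the transition state of the substituted carbon at carbon path and -0.23 e on C2. The path that joins C9 to C2 puts -0.07 e on C5 at the transition state of the substituted carbon at nitrogen path and -0.26 e on C2.

Two further comparisons remain, one on the products and one on the barriers. For the products, the reaction energy in electronic energy between the separate, relaxed molecules of the two sides at ωB97M-V/def2-TZVP//B3LYP-D3(BJ)/def2-SVP in the gas phase on the substituted carbon at nitrogen path, -68.8 kcal/mol, is lower than that on the substituted carbon at carbon path, -66.7 kcal/mol. Finally, the barrier in electronic energy above the separated molecules at B3LYP-D3(BJ)/def2-SVP in the gas phase on the substituted carbon at nitrogen path, 0.2 kcal/mol, is lower than that on the substituted carbon at carbon path, 2.2 kcal/mol.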